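I begin with what the forecaster could see. It had the two drawn structures, the list of bonds that change, the method and the medium. It had no number from the calculation. I put myself in the same seat and read the drawing: `C=[C:1]([N:2]=[C:9]=O)[CH2:8]C>>C=[C:1]=[N:2][C:9](=O)[CH2:8]C`.

In the reactant `C=[C:1]([N:2]=[C:9]=O)[CH2:8]C` the ethyl group hangs on C1 through C8. C1 also carries N2. N2 is double-bonded to C9, and C9 bears an oxygen. In the product `C=[C:1]=[N:2][C:9](=O)[CH2:8]C` the ethyl group sits on C9. I list the changes. C8-C9 forms. C8-C1 breaks. C1-N2 rises to a double bond. N2-C9 drops to a single bond. The four atoms C1, N2, C9 and C8 make a ring of four at the saddle point. That much is plain from the drawing.

Now the forecaster's line of thought. The forecaster pictured a saturated carbon bridging the two termini of a three-atom unit. It reasoned that a carbon with only a sigma bond to offer has no orbital for a smooth shift. The bonding at the migrating carbon should then be badly disrupted at the transition state. The forecaster judged that the isocyanate carbon takes up an alkyl group poorly. It expected a costly step and named a barrier on these reasons. For the geometry, the forecaster expected both partial bonds to be stretched. The forming bond should be the shorter one, it reasoned, because it thought the energy balance would pull the transition state toward the product. The forecaster judged the two lengths alike and the cumulated unit only partly reorganised, so it would call the transition state central.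

I turn to the calculation, geometry before energy. The saddle point shows C8-C9 at 1.86 Å and C8-C1 at 2.01 Å at the transition state. I want bond orders next, and I fix what the term means: bond orders are Wiberg bond orders in the IAO basis and charges are IAO charges, at B3LYP-D3(BJ)/def2-SVP on the data set's geometries. The migrating carbon has a C8-C9 bond order of 0.52 at the transition state and a C8-C1 bond order of 0.38. The backbone of the ring has a C1-N2 bond order of 1.35 and an N2-C9 bond order of 1.32. On the share of change: on average the two forming and breaking bonds stand at 58% of their change in bond order. The charges give C8 with a charge of -0.37 e and C9 with a charge of 0.50 e.

Now I need energies. One convention: energies are given in electronic energy at B3LYP-D3/TZVP in the gas phase, unless something else is named, and a barrier is counted from the reactant as the data set optimised it on its own. The saddle point and the energies, at B3LYP-D3/TZVP, come from the RGD1 data set, which assigned the saddle point to this reaction with a trained classifier and reports no path followed from it at a DFT level; ours, on the data set's geometries, are the bond orders and charges, at B3LYP-D3(BJ)/def2-SVP. The calculation gives a barrier in electronic energy at B3LYP-D3/TZVP in the gas phase (above the reactant as the data set optimised it on its own) that comes to 93.9 kcal/mol. Between the two sides it gives a reaction energy of 20.1 kcal/mol in electronic energy at B3LYP-D3/TZVP in the gas phase (between the molecules of the two sides, each as the data set optimised it on its own). For the way back it gives a reverse barrier of 73.8 kcal/mol in electronic energy at B3LYP-D3/TZVP in the gas phase (above the product as the data set optimised it on its own).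

I go through the items one at a time. On one partial bond: the blind forecast of 2.05 Å for C8-C9 at the transition state was 0.19 Å too long. On the other partial bond: the forecast of 2.10 Å for C8-C1 was 0.09 Å too long, which counts as a hit. On the position of the saddle point: the blind forecast that the transition state would be central holds: the saddle point is central. On the height: the blind forecast of 60.0 kcal/mol for the barrier in electronic energy at B3LYP-D3/TZVP in the gas phase (above the reactant as the data set optimised it on its own) was 33.9 kcal/mol too low.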